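Two bonds form and one breaks in `C[B:3](C)[O:4][CH:6]=[CH2:8].c1coc(C[CH:2]=[O:9])n1>>C[B:3](C)[O:9][C@@H:2](Cc1ncco1)[CH2:8][CH:6]=[O:4]`: C8-C2 forms, B3-O9 forms and O4-B3 breaks. As drawn, from left to right, this step is an aldol addition of a boron enolate to an aldehyde over a ring of six in which boron passes from the enolate's oxygen to the aldehyde's.

What are the two molecules on the left? `C[B:3](C)[O:4][CH:6]=[CH2:8]` is the boron enolate: B3 carries two methyl groups and O4, and O4 stands on C6, which is double-bonded to the methylene end C8. `c1coc(C[CH:2]=[O:9])n1` is the aldehyde: C2 bears a hydrogen and a double bond to O9, and its third neighbour is a methylene group attached to an oxazole ring, at the ring carbon between oxygen and nitrogen.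

What stands on the right? One molecule, `C[B:3](C)[O:9][C@@H:2](Cc1ncco1)[CH2:8][CH:6]=[O:4]`. In it B3 is bonded to O9, and O9 to C2. C2 is a stereocentre as drawn, with four different neighbours: O9, a hydrogen, C8 and the methylene group that leads to the oxazole ring. C8 is a methylene group between C2 and C6, and C6 is an aldehyde carbon with its own hydrogen.

What becomes of the remaining bonds among the reacting atoms? C6-O4 rises to a double bond, C8-C6 drops to a single bond, and O9-C2 drops to a single bond.

The geometries come from B3LYP-D3(BJ)/def2-SVP and stay the same at both levels; by reaction energy is meant the difference between the separate, relaxed molecules of the two sides; electronic energies in the gas phase are used throughout.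

From M06-2X/def2-TZVP to ωB97M-V/def2-TZVP this step's reaction energy goes from -28.1 kcal/mol to -29.2 kcal/mol; that is a shift of -1.1 kcal/mol.

For this class (70 counted steps), the shift has its median at -0.8 kcal/mol; -1.3 kcal/mol to -0.2 kcal/mol holds eight of ten; this step, one of those counted, lies inside that span.

For a further step in this class, the estimate of the reaction energy at ωB97M-V/def2-TZVP is the value at M06-2X/def2-TZVP less 0.8 kcal/mol; 0.6 kcal/mol is the margin, that span's farthest reach from its median; the margin tells how well the one level can stand in for the other in this class, not how accurate either is; in this class the margin exceeds half of the median shift (0.6 kcal/mol against 0.8 kcal/mol): eight of ten counted steps shift the same way, by anything from -1.3 kcal/mol to -0.2 kcal/mol, so the rule gives the direction rather than the size.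

For this step the rule yields -28.1 kcal/mol less 0.8 kcal/mol, that is -28.9 kcal/mol; at ωB97M-V/def2-TZVP the calculation gives -29.2 kcal/mol, a gap of 0.3 kcal/mol, inside the margin; without the median shift the two values lie 1.1 kcal/mol apart.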